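The bonds to make and break are drawn in `C[C:9](=[CH2:7])[CH2:5][C:8](C)(C)[CH:1]=O>>C[C:9]([CH3:7])=[CH2:5].C[C:8](C)=[C:1]=O`: C7-H1 forms, C1-H1 and C8-C5 break. A carbon-hydrogen bond forms, a carbon-carbon bond breaks, a carbon-hydrogen bond breaks, two carbon-carbon single bonds become double bonds and a carbon-carbon double bond becomes a single bond: this pattern the step shares with the other members of its class, steps that start from one molecule, all from two public data sets, all recomputed alike. Membership goes by the changing bonds and by which of them share an atom, not by what else the molecule bears; the largest member has 10 non-hydrogen atoms.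

The reactant, `C[C:9](=[CH2:7])[CH2:5][C:8](C)(C)[CH:1]=O`, is a single open-chain molecule, an aldehyde with a terminal alkene in the same chain. C1 is the aldehyde carbon: it bears the oxygen and H1, and it is bonded to C8. C8 is a quaternary carbon, carrying two methyl groups besides C1 and C5. C5 is a methylene group with two hydrogens that links C8 to C9, and C9 carries a methyl group and the double bond to the methylene end C7. At the saddle point the reacting atoms H1, C1, C8, C5, C9 and C7 form a ring of six atoms. The chain parts into two molecules. C9-C7 drops to a single bond and C9-C5 rises to a double bond, giving isobutene, `[CH2:5]=[C:9](C)[CH3:7]`, in which C7 is now a methyl carbon bearing the former H1. C8-C1 rises to a double bond, giving dimethylketene, `C[C:8](C)=[C:1]=O`, in which C1 has double bonds to C8 and to the oxygen.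

Barriers from the minimum at the reactant end of the path, in electronic energy, in the gas phase, on geometries optimised at B3LYP-D3(BJ)/def2-SVP. This step's barrier reads 63.8 kcal/mol at B3LYP/def2-SVP and 63.2 kcal/mol at B3LYP-D3(BJ)/def2-SVP, a move by -0.6 kcal/mol. In its class, 50 steps computed alike, the same change comes to -1.0 kcal/mol in the median and to between -1.5 kcal/mol and -0.2 kcal/mol in eight of ten: this step lies inside that span. In eight of ten or more of these steps the class's median, added to the barrier at B3LYP/def2-SVP, gave the barrier at B3LYP-D3(BJ)/def2-SVP to within 0.8 kcal/mol: on a next step of the class computed alike allow for that much. Left as it stands, this step's 63.8 kcal/mol at B3LYP/def2-SVP lies 0.6 kcal/mol from its barrier at B3LYP-D3(BJ)/def2-SVP; the class's median added gives a sum of 62.8 kcal/mol, 0.4 kcal/mol away: within the allowance. This step belongs to the 50 steps counted. B3LYP-D3(BJ)/def2-SVP puts this step's barrier too low: on the same geometries ωB97M-V/def2-TZVP gives 73.1 kcal/mol.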